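In the reactant `C/[CH:6]=[CH:2]/[CH2:5][SiH3:7]`, the silyl group with Si7 stands on the methylene carbon C5. C5 is bonded to C2, and C2 carries a double bond to C6, whose other carbon substituent is a methyl group. The drawn equation `C/[CH:6]=[CH:2]/[CH2:5][SiH3:7]>>C[C@H:6]([CH:2]=[CH2:5])[SiH3:7]` places silicon on C6, the carbon that bears the methyl group. The step drawn here, read from left to right, is a 1,3-silyl shift of an allylsilane.

The drawing fixes what has to change. Si7-C5 breaks and Si7-C6 forms. C5-C2 rises to a double bond, and C2-C6 drops to a single bond. The three carbons C5, C2 and C6 stay connected as a chain, and the methyl group stays on C6. In the product `[CH2:5]=[CH:2][C@@H:6](C)[SiH3:7]`, C6 holds four different groups: hydrogen, methyl, silyl and vinyl, while C5 has become a terminal methylene.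

The saddle point of this step and the minima on both sides were optimised at B3LYP-D3(BJ)/def2-SVP, and every other level here is a single point on those structures. How high is the barrier at each level? How far apart do the levels place it for this one saddle point? What reaction energy does each level give?

The level is B3LYP-D3(BJ)/def2-SVP in the gas phase and the energies are given in electronic energy, unless something else is named; a barrier is counted from the reactant at its lowest located minimum. For the level of the geometry itself, the calculation finds a 51.0 kcal/mol barrier in electronic energy above the reactant at its lowest located minimum at B3LYP-D3(BJ)/def2-SVP in the gas phase. The first of the single points yields a 47.4 kcal/mol barrier in electronic energy above the reactant at its lowest located minimum at M06-2X/def2-TZVP//B3LYP-D3(BJ)/def2-SVP in the gas phase. The second single point yields a 46.0 kcal/mol barrier in electronic energy above the reactant at its lowest located minimum at PBE0-D3(BJ)/def2-TZVP//B3LYP-D3(BJ)/def2-SVP in the gas phase.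

Now the reaction energies, in the same order of levels. The level of the geometry assigns the step a reaction energy of 3.5 kcal/mol in electronic energy between the separate, relaxed molecules of the two sides at B3LYP-D3(BJ)/def2-SVP in the gas phase. The first single point assigns it a reaction energy of 2.9 kcal/mol in electronic energy between the separate, relaxed molecules of the two sides at M06-2X/def2-TZVP//B3LYP-D3(BJ)/def2-SVP in the gas phase. The second assigns it a reaction energy of 3.7 kcal/mol in electronic energy between the separate, relaxed molecules of the two sides at PBE0-D3(BJ)/def2-TZVP//B3LYP-D3(BJ)/def2-SVP in the gas phase.

The shifts of the barrier against the level of the geometry come next, again in that order. For the first single point, in electronic energy in the gas phase, the change from B3LYP-D3(BJ)/def2-SVP to M06-2X/def2-TZVP//B3LYP-D3(BJ)/def2-SVP lowers the barrier, counted from the reactant at its lowest located minimum, by 3.6 kcal/mol. For the second, in electronic energy in the gas phase, the change from B3LYP-D3(BJ)/def2-SVP to PBE0-D3(BJ)/def2-TZVP//B3LYP-D3(BJ)/def2-SVP lowers the barrier, counted from the reactant at its lowest located minimum, by 5.0 kcal/mol.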